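Begin with what the forecaster could see, and what it could not. It saw the structures and the bonds that change, and it saw no number of the calculation. Here is the step as drawn: `c12c([C@@H](C(C#N)=C(O2)N[C:7](=[O:1])[O:5][C:2](C)([CH3:9])C)c2ccc([N+](=O)[O-])cc2)c(oc(C)c1)=O>>[O:5]=[C:7]([OH:1])NC1=C([C@@H](c2ccc(cc2)[N+](=O)[O-])c2c(O1)cc(C)oc2=O)C#N.[CH2:9]=[C:2](C)C`. As drawn, the step is a loss of isobutene from a tert-butyl carbamate.

What can you read off the drawing? On the left, the carbamate nitrogen carries C7, and C7 bears two oxygens: O1, doubly bonded, and O5, which links to the tert-butyl carbon C2. C9 is one of the three methyl carbons on C2, and H9 is one of its hydrogens. On the right, O1 carries the former H9, and C2 is doubly bonded to C9 in isobutene. So O1-H9 forms, while O5-C2 and C9-H9 break. C7-O1 becomes single, C7-O5 rises to a double bond, and C2-C9 becomes a double bond.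

What did the forecaster make of this? The forecaster pictured one concerted event, with O1 reaching back for H9 on C9 and O5-C2 breaking. The forecaster reasoned that the two further methyl groups on C2 would stabilise the positive charge building there. It expected O5-C2 to run well ahead of the proton transfer. It pictured the transition state as a tight ion pair, a cation-like fragment on a carboxylate-like unit. The proton should move late.

And the barrier? The forecaster thought that the electron-poor alkene on the nitrogen would make the carbamate a somewhat better leaving group. It reasoned that the carbonyl oxygen would be somewhat less basic, and that nitrogen donation into C7 would help O1 accept the proton. The net effect should be a modest lowering against simple tert-butyl esters. The forecaster argued that charge separation in the gas phase would push the barrier up. It assumed that few rotors would freeze, so free energy should stay close to enthalpy. For O5-C2 the forecaster expected a strong stretch. For C9-H9 it expected a moderate one. With that it guessed a figure for the barrier and one for each of these two lengths.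

Now you can open the calculation. A neural network potential named OrbMol v2 gave the structures and energies. The potential was built to copy ωB97M-V in def2-TZVPD. Electronic energies were corrected by a small network taught on similar steps at the potential's target DFT level. For everything below, counting starts at the reactant-side minimum, with gas-phase free energy (298 K and 1 atm, low modes treated after Grimme).

How high is the climb? The step comes out with a barrier of 34.5 kcal/mol. The blind forecast of 35.0 kcal/mol for the barrier proved 0.5 kcal/mol too high. Next comes a 9.4 kcal/mol reaction energy from the first minimum to the last, where the products stay together as one complex. The path was traced from a single starting conformer.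

Now the bonds, picture by picture. Take O1-H9, the one that forms. The transition state has O1-H9 of length 1.45 Å at the transition state, and the product has O1-H9 measuring 0.98 Å at the path's product end.

How far has each bond changed at the saddle point? GFN2-xTB provided the bond orders, of Wiberg's kind. Here you read a bond order of 0.25 for O1-H9 at the transition state, a bond order of 0.14 for O5-C2 and a bond order of 0.56 for C9-H9. Around C7 and along C2-C9 you read a bond order of 1.40 for C7-O1, a bond order of 1.49 for C7-O5 and a bond order of 1.36 for C2-C9.

What of the bond that breaks at C2? The reactant has O5-C2 measuring 1.47 Å at the path's start, and the transition state has O5-C2 measuring 2.29 Å at the transition state. The forecast of 2.30 Å for O5-C2 proved 0.01 Å too long.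

One bond remains, the one that H9 leaves on C9. In the reactant you find C9-H9 measuring 1.09 Å at the start of the path, and the transition state has C9-H9 measuring 1.24 Å at the transition state. The forecast of 1.27 Å for C9-H9 came out 0.03 Å too long. The thermal terms come from the potential without the correction.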